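Student: When the hydrogen travels to carbon in this step, does it move alone, or do the other bonds change along with it?

Tutor: Start from the drawing: `Fc1ccc(C[C:7]#[CH:2])cc1.C[S:9][OH:6]>>C[S@@:9]([C:7](Cc1ccc(F)cc1)=[CH2:2])=[O:6]`. As drawn, from left to right, this step is a syn addition of a sulfenic acid to an alkyne over five centres, giving the vinyl sulfoxide. Partner A is `[CH:2]#[C:7]Cc1ccc(F)cc1`, which bears C2 and C7, and partner B is `C[S:9][OH:6]`, which bears H6, O6 and S9.

Read the labels before anything else. C2 is the terminal carbon of the triple bond and C7 is the inner one, joined to a methylene group that leads to the fluorinated benzene ring. In partner B, S9 carries a methyl group and O6, and O6 carries H6. Two bonds form, C2-H6 and C7-S9, and one breaks, O6-H6. The triple bond C2-C7 of partner A is drawn as a double bond in the product, and so is the single bond O6-S9 of partner B. That leaves three questions. What does the transition state look like? Which partner gives electrons? And what does the step cost?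

Take the geometry. The optimised structure has C2-H6 at 1.46 Å and C7-S9 at 2.37 Å and O6-H6 at 1.16 Å at the transition state. For scale, the ends of the path have O6-H6 at 0.97 Å at the reactant end of the path, C2-H6 at 1.09 Å at the product end of the path and C7-S9 at 1.84 Å. What moves as the system crosses the top? The saddle point has a single imaginary frequency of 824i cm-1. C2-H6 makes up 55% of the stretching of the three forming and breaking bonds in the imaginary mode, O6-H6 makes up 44% of the stretching of the three forming and breaking bonds in the imaginary mode and C7-S9 makes up 2% of the stretching of the three forming and breaking bonds in the imaginary mode.

Bonds also need a measure of their progress: here, the charges are IAO charges and the bond orders are of Wiberg's kind, in the IAO basis, at B3LYP-D3(BJ)/def2-SVP. C2-H6 has made 37% of its change in bond order at the transition state, C7-S9 has made 46% of its change in bond order and O6-H6 has made 38% of its change in bond order. The bond orders themselves give a second view: the bond order of C2-H6 at the transition state, 0.36, and that of C7-S9, 0.39, are about the same. Taking stock of the position on the path, the three forming and breaking bonds have made 41% of their change in bond order on average at the transition state, and the transition state is central. O6-H6 and C2-H6 are about equally far along at the transition state. Now to your question: along the path O6-H6 and C2-H6 change together, and along the path the bonds change in one stage.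

Next, the electrons. Partner B has given up 0.16 e of charge at the transition state, and partner A has taken up 0.16 e of charge at the transition state. On the orbital side, the gap from the HOMO of partner A to the LUMO of partner B at B3LYP-D3(BJ)/def2-SVP, 6.7 eV, is larger than the gap from the HOMO of partner B to the LUMO of partner A at B3LYP-D3(BJ)/def2-SVP, 5.5 eV. Look at the sulfur atom: the path starts with a charge of 0.32 e on S9 at the reactant end of the path and arrives at a charge of 0.61 e on S9 at the transition state. For the carbon that receives the hydrogen, the pair is a charge of -0.25 e on C2 at the reactant end of the path and a charge of -0.36 e on C2 at the transition state.

Now the cost. The level is M06-2X/def2-TZVP//B3LYP-D3(BJ)/def2-SVP in the gas phase, the energies are given in electronic energy and a barrier is counted from the separated molecules, unless something else is named. The climb comes out as a barrier of 10.3 kcal/mol in electronic energy above the separated molecules at M06-2X/def2-TZVP//B3LYP-D3(BJ)/def2-SVP in the gas phase. What does it take to bend each partner into shape? The electronic distortion energy of partner B at B3LYP-D3(BJ)/def2-SVP in the gas phase, 18.0 kcal/mol, is smaller than that of partner A, 20.6 kcal/mol. Once the attraction between the bent partners enters, the balance reads like this: the 20.6 kcal/mol of electronic energy to distort partner A, the 18.0 kcal/mol of electronic energy to distort partner B and the electronic interaction energy of -34.9 kcal/mol between them add up to the barrier of 3.7 kcal/mol in electronic energy above the separated molecules at B3LYP-D3(BJ)/def2-SVP in the gas phase. And where does the step end? The calculation closes it with a reaction energy of -29.7 kcal/mol in electronic energy between the separate, relaxed molecules of the two sides at M06-2X/def2-TZVP//B3LYP-D3(BJ)/def2-SVP in the gas phase.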